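I start from the bonds in `FC(F)[CH2:9][OH:3].C[C:8](C(F)F)=[O:6]>>FC(F)[CH:9]=[O:3].C[C@H:8](C(F)F)[OH:6]`. H9-C8 and H3-O6 have to form. H9-C9 and O3-H3 have to break. H9 travels from C9 to C8, and H3 travels from O3 to O6. Both hydrogens sit on the same molecule on the left, `[OH:3][CH2:9]C(F)F`: H9 on the carbon C9, H3 on the oxygen O3. Both end up on `C[C@@H:8]([OH:6])C(F)F`, the molecule made from `C[C:8](=[O:6])C(F)F`. C9-O3 rises to a double bond in `O=CC(F)F`. C8-O6 drops to a single bond. The two difluoromethyl groups and the methyl group take no part in the drawn changes.

The step drawn here, read from left to right, is an uncatalysed transfer of two hydrogens from an alcohol to a carbonyl group.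

Now I need numbers. What does it cost to bring these two molecules to the saddle point? What separates the two sides once the step is over? And how far does each figure differ from one level to another? I commit to one set of structures. The saddle point and the minima on both sides were optimised at B3LYP-D3(BJ)/def2-SVP, and every other level here is a single point on those geometries. The setting, unless another is named: electronic energy, B3LYP-D3(BJ)/def2-SVP, the gas phase, with a barrier measured from the separated molecules.

The geometry's own level comes first. For the saddle point the calculation gives a 21.9 kcal/mol barrier at B3LYP-D3(BJ)/def2-SVP in the gas phase, in electronic energy, above the separated molecules. For the two sides it gives a reaction energy of 5.2 kcal/mol at B3LYP-D3(BJ)/def2-SVP in the gas phase, in electronic energy, between the separate, relaxed molecules of the two sides. That is my reference for every shift below.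

Now I keep the functional of the geometry and swap the basis set. This swap yields a 24.9 kcal/mol barrier at B3LYP-D3(BJ)/6-31G(d)//B3LYP-D3(BJ)/def2-SVP in the gas phase, in electronic energy, above the separated molecules. The two sides stand at a reaction energy of 5.4 kcal/mol at B3LYP-D3(BJ)/6-31G(d)//B3LYP-D3(BJ)/def2-SVP in the gas phase, in electronic energy, between the separate, relaxed molecules of the two sides. In electronic energy in the gas phase, the change from B3LYP-D3(BJ)/def2-SVP to B3LYP-D3(BJ)/6-31G(d)//B3LYP-D3(BJ)/def2-SVP raises the barrier, counted from the separated molecules, by 3.0 kcal/mol.

A second swap keeps the same functional again. It brings a 29.0 kcal/mol barrier at B3LYP-D3(BJ)/def2-TZVP//B3LYP-D3(BJ)/def2-SVP in the gas phase, in electronic energy, above the separated molecules. Beside it I note a reaction energy of 5.4 kcal/mol at B3LYP-D3(BJ)/def2-TZVP//B3LYP-D3(BJ)/def2-SVP in the gas phase, in electronic energy, between the separate, relaxed molecules of the two sides. In electronic energy in the gas phase, the change from B3LYP-D3(BJ)/def2-SVP to B3LYP-D3(BJ)/def2-TZVP//B3LYP-D3(BJ)/def2-SVP raises the barrier, counted from the separated molecules, by 7.1 kcal/mol.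

Next comes a level that shares its basis set with the first swap and leaves the correction term out of the functional. Here I find a 30.1 kcal/mol barrier at B3LYP/6-31G(d)//B3LYP-D3(BJ)/def2-SVP in the gas phase, in electronic energy, above the separated molecules. With it goes a reaction energy of 5.6 kcal/mol at B3LYP/6-31G(d)//B3LYP-D3(BJ)/def2-SVP in the gas phase, in electronic energy, between the separate, relaxed molecules of the two sides. In electronic energy in the gas phase, the change from B3LYP-D3(BJ)/def2-SVP to B3LYP/6-31G(d)//B3LYP-D3(BJ)/def2-SVP raises the barrier, counted from the separated molecules, by 8.2 kcal/mol.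

One more functional remains, with a basis set of its own. That last level delivers a 31.9 kcal/mol barrier at ωB97X-D/6-311+G(d,p)//B3LYP-D3(BJ)/def2-SVP in the gas phase, in electronic energy, above the separated molecules. Its entry for the two sides is a reaction energy of 5.4 kcal/mol at ωB97X-D/6-311+G(d,p)//B3LYP-D3(BJ)/def2-SVP in the gas phase, in electronic energy, between the separate, relaxed molecules of the two sides. In electronic energy in the gas phase, the change from B3LYP-D3(BJ)/def2-SVP to ωB97X-D/6-311+G(d,p)//B3LYP-D3(BJ)/def2-SVP raises the barrier, counted from the separated molecules, by 10.0 kcal/mol.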